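`COC(=O)[C:7]#[N+:3][S-:2].CCN(C)[C:6]#[N:4]`

The question is how high the barrier of the step drawn below is, and which number the words "the barrier" stand for.

In the molecule that holds sulfur, C7 carries the ester group and is triple-bonded to N3, and N3 bears S2; N3 has the formal positive charge and S2 the formal negative one. In the other molecule, C6 carries an amino nitrogen with an ethyl and a methyl group, and C6 is triple-bonded to N4. The reaction as drawn is `COC(=O)[C:7]#[N+:3][S-:2].CCN(C)[C:6]#[N:4]>>CCN(C)[c:6]1[s:2][n:3][c:7](C(=O)OC)[n:4]1`. C7-N4 and S2-C6 are the two new bonds. C7-N3 and N4-C6 are drawn as triple bonds on the left and stand in the ring on the right. The product contains a five-membered ring of one sulfur, two nitrogens and two carbons, with the ester group and the amino group as its substituents. The step drawn here, read from left to right, is a 1,3-dipolar cycloaddition of a nitrile sulfide to a cyano group.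

Two matters are open. How high does the saddle point stand above the separated molecules? And how far does that number move from one kind of energy to the next?

What follows is electronic energy at ωB97M-V/def2-TZVP on geometries from B3LYP-D3(BJ)/def2-SVP in the gas phase, with each barrier counted from the separated molecules, wherever nothing else is named. On that footing the calculation arrives at a barrier of 5.5 kcal/mol at ωB97M-V/def2-TZVP//B3LYP-D3(BJ)/def2-SVP in the gas phase, in electronic energy, above the separated molecules.

Zero-point energy is the next term, and with it the step has a barrier of 6.3 kcal/mol at ωB97M-V/def2-TZVP//B3LYP-D3(BJ)/def2-SVP in the gas phase, in electronic energy with zero-point energy, above the separated molecules.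

The enthalpy of activation is the enthalpy of the saddle point minus the enthalpy of the separated molecules, with the thermal motion of each included. For this step the calculation has a barrier of 5.9 kcal/mol at ωB97M-V/def2-TZVP//B3LYP-D3(BJ)/def2-SVP in the gas phase, in enthalpy, above the separated molecules. Going from electronic energy to enthalpy at B3LYP-D3(BJ)/def2-SVP in the gas phase moves the barrier, counted from the separated molecules, by 0.4 kcal/mol: the two values count as about the same.

Free energy is the next kind, and it brings a barrier of 18.9 kcal/mol at ωB97M-V/def2-TZVP//B3LYP-D3(BJ)/def2-SVP in the gas phase, in free energy (harmonic, 1 atm), above the separated molecules. Going from electronic energy to free energy (harmonic, 1 atm) at B3LYP-D3(BJ)/def2-SVP in the gas phase raises the barrier, counted from the separated molecules, by 13.4 kcal/mol.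

The low vibrational modes are a separate choice inside free energy. Their treatment after Grimme gives a barrier of 19.8 kcal/mol at ωB97M-V/def2-TZVP//B3LYP-D3(BJ)/def2-SVP in the gas phase, in free energy (low modes after Grimme, 1 atm), above the separated molecules.

The standard state is the remaining choice, and it applies to both treatments of the low modes. Changing it in the harmonic treatment gives a barrier of 17.0 kcal/mol at ωB97M-V/def2-TZVP//B3LYP-D3(BJ)/def2-SVP in the gas phase, in free energy (harmonic, 1 M), above the separated molecules. The same change in the treatment after Grimme gives a barrier of 17.9 kcal/mol at ωB97M-V/def2-TZVP//B3LYP-D3(BJ)/def2-SVP in the gas phase, in free energy (low modes after Grimme, 1 M), above the separated molecules.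

Where does the step lead? It ends in the ring `CCN(C)c1nc(C(=O)OC)ns1`.

The step shows a -50.2 kcal/mol reaction energy at B3LYP-D3(BJ)/def2-SVP in the gas phase, in electronic energy, between the minima at the two ends of the path.

The step has a -59.8 kcal/mol reaction energy at ωB97M-V/def2-TZVP//B3LYP-D3(BJ)/def2-SVP in the gas phase, in electronic energy, between the minima at the two ends of the path.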